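`FC(F)(F)/[CH:9]=[CH:7]/[CH:2]=[CH:4]/CCCC[CH:6]=[CH2:5]`

Note to self on this one, starting from the drawing. The trifluoromethyl group sits directly on C9, one end of the diene that runs through C7 and C2 to C4. The other end, C4, carries a tether of four methylene groups. That tether ends at C6, the inner carbon of an alkene whose methylene end is C5. The reactant has no ring.

The step as drawn: `FC(F)(F)/[CH:9]=[CH:7]/[CH:2]=[CH:4]/CCCC[CH:6]=[CH2:5]>>FC(F)(F)[C@@H:9]1[CH2:5][C@H:6]2CCCC[C@@H:4]2[CH:2]=[CH:7]1`.

Two bonds form, C4-C6 and C9-C5. C2-C7 rises to a double bond. C4-C2 drops to a single bond, C7-C9 drops to a single bond, and C6-C5 drops to a single bond. The trifluoromethyl group stays on C9, now a ring carbon. The product is drawn with two six-membered rings that share one bond.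

The step drawn here, read from left to right, is an intramolecular Diels-Alder reaction.

The saddle point and the minima on both sides were optimised at B3LYP-D3(BJ)/def2-SVP, and the other two levels are single points on those geometries. At the saddle point the ring fusion is trans. What does each level make of the barrier? And what does each make of the reaction energy?

To fix the convention, here the level is B3LYP-D3(BJ)/def2-SVP in the gas phase, energies are told in electronic energy and a barrier is measured from the reactant at its lowest located minimum, save where something else is named. The geometry's own level gives the step a barrier that comes to 18.9 kcal/mol above the reactant at its lowest located minimum, in electronic energy at B3LYP-D3(BJ)/def2-SVP in the gas phase. The first single-point level gives a barrier that comes to 24.7 kcal/mol above the reactant at its lowest located minimum, in electronic energy at M06-2X/def2-TZVP//B3LYP-D3(BJ)/def2-SVP in the gas phase. The second gives a barrier that comes to 22.5 kcal/mol above the reactant at its lowest located minimum, in electronic energy at ωB97X-D/def2-SVP//B3LYP-D3(BJ)/def2-SVP in the gas phase.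

Now the reaction energies, in the same order of levels. The geometry's own level gives a reaction energy of -43.6 kcal/mol between the reactant and the product, each at its lowest located minimum, in electronic energy at B3LYP-D3(BJ)/def2-SVP in the gas phase. The first single-point level gives a reaction energy of -42.7 kcal/mol between the reactant and the product, each at its lowest located minimum, in electronic energy at M06-2X/def2-TZVP//B3LYP-D3(BJ)/def2-SVP in the gas phase. The second gives a reaction energy of -51.8 kcal/mol between the reactant and the product, each at its lowest located minimum, in electronic energy at ωB97X-D/def2-SVP//B3LYP-D3(BJ)/def2-SVP in the gas phase.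

Last, how far does each single-point barrier sit from the one at the geometry's own level? For the first, set against B3LYP-D3(BJ)/def2-SVP, M06-2X/def2-TZVP//B3LYP-D3(BJ)/def2-SVP raises the barrier, counted from the reactant at its lowest located minimum, by 5.8 kcal/mol; both barriers are in electronic energy in the gas phase. For the second, set against B3LYP-D3(BJ)/def2-SVP, ωB97X-D/def2-SVP//B3LYP-D3(BJ)/def2-SVP raises the barrier, counted from the reactant at its lowest located minimum, by 3.6 kcal/mol; both barriers are in electronic energy in the gas phase.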